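The groups at the reacting atoms can be read straight off the drawing: `C[SiH:3](C)[CH2:4][C:6](c1ccccn1)=[O:8]>>C[SiH:3](C)[O:8][C:6](c1ccccn1)=[CH2:4]`. On the left stands a ketone. Its silicon, Si3, carries two methyl groups and one hydrogen, and its fourth bond runs to the methylene carbon C4. The other neighbour of C4 is the carbonyl carbon C6, which is double-bonded to O8 and joined to a pyridine ring at the ring carbon next to the ring nitrogen. The four atoms Si3, C4, C6 and O8 form an open chain, with silicon at one end and oxygen at the other. As drawn, from left to right, this step is a 1,3-shift of a silyl group from carbon to oxygen. On the right stands a silyl enol ether. Si3-O8 forms, and Si3-C4 breaks. C4-C6 rises to a double bond, and C6-O8 drops to a single bond. C4 is now a methylene end with two hydrogens, bound to C6 alone. O8 bridges C6 and Si3, and oxygen has taken the place of carbon as the fourth partner of Si3. C6 carries three partners: O8, C4 and the pyridine ring. A reaction energy is the difference between the reactant and the product, each at its lowest located minimum; the energies are electronic, in the gas phase; both levels are run on one set of geometries, from B3LYP-D3(BJ)/def2-SVP. For this step the calculation gives a reaction energy of -11.1 kcal/mol at M06-2X/def2-TZVP and of -7.9 kcal/mol at ωB97M-V/def2-TZVP, a shift of +3.2 kcal/mol. In this class, with 203 steps counted, shifts run from +2.5 kcal/mol to +3.4 kcal/mol in eight cases of ten, with a median of +2.9 kcal/mol; among those counted, this step lies inside that span. With a further step of this class in hand, add 2.9 kcal/mol to the value at M06-2X/def2-TZVP, and the result estimates that step's reaction energy at ωB97M-V/def2-TZVP, allowing 0.5 kcal/mol (how far that span reaches from its median); what the margin covers is the shift's spread among the counted steps, not the error of either level. For this step the rule yields -11.1 kcal/mol plus 2.9 kcal/mol, that is -8.2 kcal/mol; at ωB97M-V/def2-TZVP the calculation gives -7.9 kcal/mol; the two values lie 0.3 kcal/mol apart, inside the margin; without the median shift the two values lie 3.2 kcal/mol apart.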